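`Fc1ccccc1[C:6]#[N+:4][S-:8].CO[C:2]#[CH:3]>>CO[c:2]1[s:8][n:4][c:6](-c2ccccc2F)[cH:3]1`

`Fc1ccccc1[C:6]#[N+:4][S-:8].COC[C:2]#[CH:3]>>COC[c:2]1[s:8][n:4][c:6](-c2ccccc2F)[cH:3]1`

Read from left to right, both reactions drawn here are of one class: each is a 1,3-dipolar cycloaddition of a nitrile sulfide to an alkyne.

Both the methoxy member and the methoxymethyl member start from the same nitrile sulfide. Its atoms run C6, N4, S8 in a chain: C6 is joined by a triple bond to N4, which carries the formal plus charge, and S8 at the end carries the formal minus charge. On C6 sits a benzene ring with a fluorine on the ring carbon next to the point of attachment. The partner in each case is an alkyne with the triple bond C3-C2, and C3 carries a hydrogen. The same two bonds form in both reactions: C6-C3 joins the carbon of the nitrile sulfide to the hydrogen-bearing alkyne carbon, and S8-C2 joins the sulfur to the other alkyne carbon. No bond is drawn as breaking outright. C6-N4 and C3-C2, each drawn as a triple bond in the starting molecules, are bonds of the new ring in the products.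

The one change sits on C2, an atom that gains a bond. In the methoxy member an oxygen stands directly on C2, and that oxygen bears a methyl group. In the methoxymethyl member a methylene carbon stands on C2, and the oxygen with its methyl is attached to that methylene. Each product is a five-membered ring of one sulfur, one nitrogen and three carbons, with the fluorinated benzene ring on one ring carbon and the changed group on another.

Electronic energy and the gas phase hold for every barrier here; both members' barriers are counted from the separated molecules; one set of geometries, from B3LYP-D3(BJ)/def2-SVP, serves both levels; which barrier is the lower is said only for gaps over 1.0 kcal/mol. At M06-2X/def2-TZVP the calculation gives 12.8 kcal/mol for the methoxy member and 10.9 kcal/mol for the methoxymethyl member: the methoxymethyl member has the lower one, by 1.9 kcal/mol. At ωB97M-V/def2-TZVP, the methoxy member has a barrier of 10.9 kcal/mol and the methoxymethyl member one of 9.1 kcal/mol: the methoxymethyl member has the lower one, by 1.8 kcal/mol. The change from M06-2X/def2-TZVP to ωB97M-V/def2-TZVP moves the methoxy member's barrier by -1.9 kcal/mol and the methoxymethyl member's by -1.8 kcal/mol; the gap, the methoxymethyl member's barrier less the methoxy member's, goes from -1.9 kcal/mol to -1.8 kcal/mol: a move of 0.1 kcal/mol. Taking the counted pairs of the class together, 363 pairs of 281 reactions, barriers move by 1.9 kcal/mol in the median, gaps by 0.1 kcal/mol, each taken without its sign; in eight of ten pairs the gap moves by 0.4 kcal/mol at most; where the gap is called at M06-2X/def2-TZVP, in 131 pairs, the order holds at ωB97M-V/def2-TZVP in 108, turns in none and is too close to call in 23; this pair is among those counted. Where a further pair of the class comes in, the gap at ωB97M-V/def2-TZVP is usually found within 0.4 kcal/mol of the gap at M06-2X/def2-TZVP; the barriers themselves move at least twice as far: 1.9 kcal/mol in the median against 0.1 kcal/mol; how true either level is lies outside these numbers. Worked on this pair: a move of 0.1 kcal/mol, within the 0.4 kcal/mol that eight of ten keep; the order of the two holds, with the methoxymethyl member the lower at M06-2X/def2-TZVP as at ωB97M-V/def2-TZVP.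

How often such an estimate holds was counted on some computed cases of the class; for further cases it may hold less often.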